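Look at what sits on the reacting atoms in `[CH:5]#[N+:7][O-:3].COC(=O)[C:1]1=[CH:8]CCC1=O>>COC(=O)[C@@:1]12C(=O)CC[C@@H:8]1[O:3][N:7]=[CH:5]2`. What do you see on the left? The open-chain partner, `[CH:5]#[N+:7][O-:3]`, has three heavy atoms in a row: C5 carries one hydrogen and a triple bond to N7, N7 bears the formal positive charge, and O3 bears the formal negative charge. The ring partner, `COC(=O)[C:1]1=[CH:8]CCC1=O`, is a five-membered ring with a ketone in it, and its double bond runs between C1 and C8. What stands on those two carbons? C1 bears the methyl ester group and is also bonded to the ketone carbon, so two carbonyl groups stand right next to it. C8 carries one hydrogen and is bonded to a ring methylene.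

Now take the right-hand side, `COC(=O)[C@:1]12[CH:5]=[N:7][O:3][C@H:8]1CCC2=O`. Where has each end of the open-chain partner gone? C5 is bonded to C1, the carbon with the ester group, and O3 is bonded to C8, the carbon with the hydrogen. So two bonds form in the same step, C5-C1 and O3-C8. C1 now has four carbon neighbours, and C8 has an oxygen neighbour. The old ring stays, and a new ring runs through C1, C5, N7, O3 and C8. At the saddle point the reacting atoms form a ring of five atoms.

So how high is this saddle point?

Each number in a solvent rests on single points at the gas-phase geometries, in electronic energy at B3LYP-D3(BJ)/def2-SVP, and is set against the gas phase; the barrier is counted from the complex of the two partners; up to 0.5 kcal/mol counts as about the same. The calculation finds a barrier of 15.8 kcal/mol in the gas phase. Keep the reacting atoms in view, with the ester group on C1 and the hydrogen on C8. The conductor-like model lowers the barrier by 0.5 kcal/mol in acetonitrile and lowers it by 0.3 kcal/mol in toluene: both count as about the same as in the gas phase. The ketone carbon stays bonded to C1 on both sides of the arrow. SMD lowers the barrier by 0.8 kcal/mol in acetonitrile and lowers it by 0.2 kcal/mol in toluene: the second counts as about the same as in the gas phase. The methyl ester group stays whole on both sides of the arrow as well. The conductor-like model and SMD lie within 0.5 kcal/mol of each other in the barrier, for each solvent. By charge is meant the IAO charge. The labelled atoms are C5, N7 and O3 of the open-chain partner and C1 and C8 of the ring: C5-C1 and O3-C8 form, C5-N7 drops to a double bond, and C1-C8 drops to a single bond. Signs aside, the labelled atoms bear 0.24 e less charge at the transition state than at the reactant end of the path. In every 100 steps computed alike whose labelled atoms bear over 0.10 e less charge, signs aside, at the transition state, acetonitrile in the conductor-like model lowers the barrier in 31, raises it in 33 and leaves it about the same in 36: this step belongs to the 36 with about the same barrier; in SMD acetonitrile lowers this step's barrier.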